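`C/C(C1CCC1)=[C:8]1\[CH2:1][C:6](=O)[O:9]1>>CC(C1CCC1)=[C:8]=[CH2:1].O=[C:6]=[O:9]`

`C/C(c1ccccn1)=[C:8]1\[CH2:1][C:6](=O)[O:9]1>>CC(c1ccccn1)=[C:8]=[CH2:1].O=[C:6]=[O:9]`

As drawn, from left to right, either reaction is a loss of carbon dioxide from a 4-alkylidene beta-lactone to an allene.

The single change between the two structures is one group on the alkene carbon outside the ring: the cyclobutyl member bears there a saturated ring of four carbons, joined through one ring carbon, and the 2-pyridyl member bears a six-membered ring of five carbons and one nitrogen, joined through the carbon next to the nitrogen. The rest of the two structures is identical. Each reactant holds a four-membered ring of C8, C1, C6 and O9. C1 is a methylene carbon between C8 and C6, C6 is the carbonyl carbon, and O9 links C6 to C8. A double bond leads from C8 out of the ring to the carbon that bears a methyl group and the changed group. In both reactions C1-C6 breaks and O9-C8 breaks, which splits the ring into two fragments. C1-C8 rises to a double bond, and so does C6-O9. The changed group stands on the neighbour of C8, two bonds away from C8, on an atom with no label. The products are carbon dioxide, built from C6, O9 and the carbonyl oxygen, and an allene with C1 as its methylene end and C8 as its central carbon; its other end bears the methyl group and the changed group.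

For either member a barrier is the height above the reactant at its lowest located minimum; at 1.0 kcal/mol or less a gap counts as too close to call; the numbers compared are electronic energies in the gas phase; each structure is the one optimised at B3LYP-D3(BJ)/def2-SVP, whatever the level of its energy. At B3LYP/def2-SVP the barrier is 45.9 kcal/mol for the cyclobutyl member and 48.6 kcal/mol for the 2-pyridyl member; between the two lies a gap of 2.7 kcal/mol, the cyclobutyl member being the lower. The barriers at B3LYP-D3(BJ)/def2-SVP are 45.0 kcal/mol for the cyclobutyl member and 47.8 kcal/mol for the 2-pyridyl member; the cyclobutyl member's is the lower by 2.8 kcal/mol. Between B3LYP/def2-SVP and B3LYP-D3(BJ)/def2-SVP the two barriers move by -0.9 kcal/mol (the cyclobutyl member) and -0.8 kcal/mol (the 2-pyridyl member); with its sign, as the 2-pyridyl member's barrier less the cyclobutyl member's, the gap reads +2.7 kcal/mol and then +2.8 kcal/mol: a move of 0.1 kcal/mol. With 48 pairs of 48 reactions of this class counted, a single barrier moves by a median of 0.8 kcal/mol, the gap of a pair by a median of 0.2 kcal/mol, signs left aside; eight of ten gaps stay within 0.7 kcal/mol; of the 35 pairs whose gap is called at B3LYP/def2-SVP, the order at B3LYP-D3(BJ)/def2-SVP is the same in 33, the reverse in none and too close to call in 2; the count takes in this pair too. Where a further pair of the class comes in, carry the gap over from B3LYP/def2-SVP to B3LYP-D3(BJ)/def2-SVP unchanged and allow 0.7 kcal/mol, which covers eight cases of ten; the barriers themselves move at least twice as far: 0.8 kcal/mol in the median against 0.2 kcal/mol; how true either level is lies outside these numbers. This pair's gap moves by 0.1 kcal/mol, within the allowance of 0.7 kcal/mol; the order of the two holds, with the cyclobutyl member the lower at B3LYP/def2-SVP as at B3LYP-D3(BJ)/def2-SVP.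

How often such an estimate holds was counted on some computed cases of the class; for further cases it may hold less often.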